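Notes to self on this step. What the forecaster could see: the structures, the bonds that change, the level, the medium and what was asked. What it could not see: any number of the calculation.

The step as drawn: `C[BH-:1](C)/[O+:7]=[CH:5]/C>>C[B:1](C)[O:7][CH2:5]C`. As drawn, from left to right, this step is a hydride shift from boron to carbon in the Lewis adduct of a borane and a carbonyl compound.

Reading the left side: B1 carries two methyl groups and H1 and is bound to O7, with a formal negative charge on B1 and a formal positive charge on O7. O7 is double-bonded to C5, and C5 carries one methyl group and one hydrogen. On the right, the former H1 is bonded to C5, O7 links C5 and B1, and no atom has a formal charge. H1-C5 forms and B1-H1 breaks, while C5-O7 drops to a single bond.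

The forecaster reasoned that trading a weak boron-hydrogen bond and a polarised carbonyl for a strong carbon-hydrogen bond and a strong boron-oxygen bond should release a great deal of energy. It argued that the loss of the charge separation should add to that. A shift this strongly exothermic should have an early transition state. H1 should have left B1 only slightly at that point, and the new bond to C5 should still be long. The forecaster argued that the two methyl groups on boron should push electron density onto the hydride and lower the barrier. The methyl group on C5 should raise it slightly, and the boron effect should outweigh that. The forecaster pictured the hydride as already near its target. The forecaster concluded with one figure for the barrier and one length each for B1-H1 and H1-C5, all for an early transition state.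

Now the calculation. Barriers are counted from the reactant at its lowest located minimum; unless something else is named they are given in electronic energy, in the gas phase, at ωB97M-V/def2-TZVP//B3LYP-D3(BJ)/def2-SVP. Overall the step has a reaction energy of -44.3 kcal/mol in electronic energy between the separate, relaxed molecules of the two sides at ωB97M-V/def2-TZVP//B3LYP-D3(BJ)/def2-SVP in the gas phase. And how high is the climb from these structures? The calculation gives a barrier of 12.1 kcal/mol in electronic energy above the reactant at its lowest located minimum at ωB97M-V/def2-TZVP//B3LYP-D3(BJ)/def2-SVP in the gas phase. The blind forecast of 9.0 kcal/mol for the barrier in electronic energy above the reactant at its lowest located minimum at ωB97M-V/def2-TZVP//B3LYP-D3(BJ)/def2-SVP in the gas phase was 3.1 kcal/mol too low.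

The saddle point itself has a single imaginary frequency of 348i cm-1, and the path has a single stage. Which motion does that mode carry? Of the stretching of the two forming and breaking bonds in the imaginary mode, H1-C5 makes up 98%.

Lengths next, one bond at a time. For the bond that breaks there is B1-H1 measuring 1.23 Å at the reactant end of the path, then B1-H1 measuring 1.26 Å at the transition state. The forecast of 1.35 Å for B1-H1 was 0.09 Å too long, which counts as a hit. For the bond that forms, the optimised structure has H1-C5 measuring 1.93 Å. The forecast of 1.50 Å for H1-C5 was 0.43 Å too short. The other end of the path has H1-C5 measuring 1.11 Å at the product end of the path.

Then the electrons. By bond order is meant the Wiberg bond order in the IAO basis, by charge the IAO charge, at B3LYP-D3(BJ)/def2-SVP. Charges, start against saddle point, atom by atom: a charge of -0.07 e on H1 at the reactant end of the path against a charge of -0.02 e on H1 at the transition state. For the carbon that receives H1 the pair is a charge of 0.29 e on C5 at the reactant end of the path against a charge of 0.31 e on C5 at the transition state. For boron it is a charge of 0.08 e on B1 at the reactant end of the path against a charge of 0.16 e on B1 at the transition state.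

The two bonds on H1 carry an H1-C5 bond order of 0.10 and a B1-H1 bond order of 0.80. Around O7 the values are a C5-O7 bond order of 1.52 and a B1-O7 bond order of 0.41. How far along is the step at this point? H1-C5 has made 10% of its change in bond order, and B1-H1 has made 16% of its change in bond order. The two forming and breaking bonds have made 13% of their change in bond order on average, with a synchronicity of 0.78 at the transition state. The blind forecast that the transition state would be early holds: the transition state is early.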